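`C=[CH:6][N:5](N)[C:1](C)=[O:7]`

Student: This N-amino, N-vinyl acetamide has two four-atom rearrangements open to it, so how do I tell them apart?

Which bonds does each channel touch, and how high does each saddle point stand? Begin with the drawing. The reactant is `C=[CH:6][N:5](N)[C:1](C)=O`. N5 carries three groups: an amino group, a vinyl group attached through C6, and an acetyl group attached through C1. C6 carries one hydrogen, H6. C1 carries a methyl group and the carbonyl oxygen, which channel 2 labels O7.

Channel 1 is `C=[CH:6][N:5](N)[C:1](C)=O>>C[CH:1]=O.C=[C:6]=[N:5]N`. Here N5-C1 breaks and C6-H6 breaks, while C1-H6 forms. The acetyl carbon takes the hydrogen of the vinyl carbon, and two molecules result: `C[CH:1]=O` and `C=[C:6]=[N:5]N`. In the second of them N5-C6 rises to a double bond. The reacting atoms C1, H6, C6 and N5 form a ring of four atoms at the saddle point.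

Channel 2 is `C=[CH:6][N:5](N)[C:1](C)=[O:7]>>C=[CH:6][O:7]/[C:1](C)=[N:5]/N`. Here N5-C6 breaks and C6-O7 forms. The vinyl group sits on nitrogen in the reactant and on oxygen in the product. In the drawing, N5-C1 rises to a double bond, and C1-O7 drops to a single bond. One molecule results, `C=[CH:6][O:7]/[C:1](C)=[N:5]/N`. Again the reacting atoms, C6, N5, C1 and O7, form a ring of four atoms at the saddle point.

So the fork is this: the same nitrogen gives up its acetyl group in one channel and its vinyl group in the other. Three things are open. How far has each bond changed at its saddle point? Where does the charge sit? How high is each barrier?

A word on the measures: the bond orders are of Wiberg's kind, in the IAO basis and the charges are IAO charges, at B3LYP-D3(BJ)/def2-SVP on the data set's geometries.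

Take channel 1. On the two breaking bonds: C6-H6 has made 63% of its change in bond order at the transition state of channel 1, and N5-C1 has made 63% of its change in bond order. Set side by side, at the transition state of channel 1, C6-H6 and N5-C1 are about equally far along. For the new bond to hydrogen, C1-H6 has made 53% of its change in bond order at the transition state of channel 1. What does the migrating hydrogen carry? The charges come out as 0.07 e on H6, 0.18 e on C6 and -0.26 e on N5. The acetyl carbon has 0.35 e on C1.

Now channel 2. For the bond to nitrogen, N5-C6 has made 57% of its change in bond order at the transition state of channel 2. For the bond to oxygen, C6-O7 has made 52% of its change in bond order. The migrating carbon and its two neighbours in the ring show 0.07 e on C6, -0.19 e on N5 and -0.40 e on O7.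

Where do the two saddle points stand between reactant and product? By the changes in bond order, the transition state is central in both channels.

Now the energies, and their convention comes with them: what follows is electronic energy at B3LYP-D3/TZVP in the gas phase wherever nothing else is named, with each barrier counted from the reactant as the data set optimised it on its own. The energies are the RGD1 data set's own, at B3LYP-D3/TZVP; the set assigned each saddle point to its reaction with a trained classifier and reports no path followed from any of them at a DFT level; bond orders and charges are ours, at B3LYP-D3(BJ)/def2-SVP on the data set's geometries.

How do the product sides compare? In the calculation, the reaction energy in electronic energy at B3LYP-D3/TZVP in the gas phase (between the molecules of the two sides, each as the data set optimised it on its own) on channel 1, 40.7 kcal/mol, is higher than that on channel 2, 20.3 kcal/mol.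

And the barriers? Computed for both from the common reactant, going from channel 1 to channel 2 lowers the barrier in electronic energy at B3LYP-D3/TZVP in the gas phase (above the reactant as the data set optimised it on its own) by 29.6 kcal/mol, from 91.9 kcal/mol to 62.3 kcal/mol. On your question of telling the two apart, channel 2 has the lower barrier of the two channels told here.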